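`C[C@@:8]1(Oc2ccccc2)[CH:9]=[CH:7][O:5]1>>C/[C:8](Oc1ccccc1)=[CH:9]\[CH:7]=[O:5]`

`CC(C)(C)[C@:8]1(C)[CH:9]=[CH:7][O:5]1>>CC(C)(C)/[C:8](C)=[CH:9]/[CH:7]=[O:5]`

Read from left to right, both reactions drawn here are of one class: each is a four-electron ring opening of a 2H-oxete.

One change separates the two structures: the group on C8 is a phenoxy group in the phenoxy member and a tert-butyl group in the tert-butyl member. Everything else in the two reactants is the same. Each is a four-membered ring of C8, C9, C7 and O5, with a double bond between C9 and C7 and with O5 bridging C7 and C8. C8 is the saturated ring carbon and a stereocentre, and it also carries a methyl group in both members. In the phenoxy member, the varied group is bound to C8 through its own oxygen, so C8 bears two oxygens. In the tert-butyl member, it is bound through a carbon carrying three methyl groups.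

The bond changes are the same in both members. O5-C8 breaks and no new bond forms. C7-C9 drops to a single bond, C9-C8 rises to a double bond, and O5-C7 rises to a double bond. The varied group sits directly on C8, an atom of the breaking bond. Each product is an open-chain unsaturated aldehyde, with O5 as the carbonyl oxygen on C7 and with C8 holding its methyl group and the varied group at the other end of the carbon-carbon double bond.

A gap is called only where it is larger than 1.0 kcal/mol; the zero of both barriers is the reactant at its lowest located minimum; no structure is optimised anew in the solvent model: the geometries are the gas-phase ones; electronic energy and the level B3LYP-D3(BJ)/def2-SVP hold for every barrier here.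

In the gas phase the barrier is 11.1 kcal/mol for the phenoxy member and 23.9 kcal/mol for the tert-butyl member: the two lie 12.8 kcal/mol apart, and the phenoxy member has the lower barrier.

In a conductor-like polarizable continuum model of toluene, the phenoxy member has a barrier of 10.4 kcal/mol and the tert-butyl member one of 22.6 kcal/mol; between the two lies a gap of 12.2 kcal/mol, the phenoxy member being the lower.

Between the gas phase and the conductor-like model of toluene the two barriers move by -0.7 kcal/mol (the phenoxy member) and -1.3 kcal/mol (the tert-butyl member); the tert-butyl member's barrier less the phenoxy member's makes a gap of +12.8 kcal/mol before the change and of +12.2 kcal/mol after, a move of 0.6 kcal/mol.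

Taking the counted pairs of the class together, 368 pairs of 264 reactions, barriers move by 1.0 kcal/mol in the median, gaps by 0.2 kcal/mol, each taken without its sign; in eight of ten pairs the gap moves by 0.5 kcal/mol at most; where the gap is called in the gas phase, in 296 pairs, the order holds in the conductor-like model of toluene in 289, turns in none and is too close to call in 7; the count holds this pair too.

For a further pair of this class, what the gap is in the gas phase serves as the estimate in the conductor-like model of toluene, and 0.5 kcal/mol is what eight of ten keep within; a barrier by itself moves by 1.0 kcal/mol in the median, at least twice as far as a gap (0.2 kcal/mol); how true the continuum model is lies outside these numbers.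

Here the gap moves by 0.6 kcal/mol and so lies beyond the 0.5 kcal/mol that eight of ten keep; and the order stands: the lower barrier is the phenoxy member's in the gas phase and in the conductor-like model of toluene.

How often such an estimate holds was counted on some computed cases of the class; for further cases it may hold less often.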